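I start from what is drawn. The reactant is `N[C:5](=O)[C@@H:4](N)[C:2](O)=[O:9]`. C4 is the central carbon. It carries an amino group, one hydrogen, the amide carbon C5 and the acid carbon C2. C5 has its own oxygen and its own amino group. C2 has a hydroxyl group and the carbonyl oxygen O9.

The product is `N[C:5](=O)[O:9]/[C:2](O)=[CH:4]/N`. Here C5 sits on O9. So the whole amide group leaves C4 and lands on the acid's carbonyl oxygen. I take the bonds one at a time. C5-O9 forms. C4-C5 breaks. C4-C2 rises to a double bond. C2-O9 drops to a single bond. All of this happens in the same step.

I trace the reacting atoms at the saddle point: C5, C4, C2, O9 and on to C5 again. That is a ring of four atoms.

Now I need energies, and a convention for them: the level is B3LYP-D3(BJ)/def2-SVP in the gas phase and the energies are given in electronic energy, unless something else is named; a barrier is counted from the minimum at the reactant end of the path. The saddle point and the minima on both sides were optimised at this level. The other levels are single points on those structures.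

What is open? How high is the barrier of this shift? What does the dispersion term do to it? What does going to the other level do to it?

I take the dispersion term to begin with: at B3LYP-D3(BJ)/def2-SVP, in electronic energy, the D3(BJ) dispersion term moves the barrier, counted from the minimum at the reactant end of the path, by 0.3 kcal/mol, which counts as about the same.

Then the change of level: in electronic energy in the gas phase, the change from B3LYP-D3(BJ)/def2-SVP to M06-2X/def2-TZVP//B3LYP-D3(BJ)/def2-SVP raises the barrier, counted from the minimum at the reactant end of the path, by 1.8 kcal/mol.

With the shifts told, I turn to the barriers themselves: keeping the structures of the saddle point and of the minima on both sides as B3LYP-D3(BJ)/def2-SVP gave them, the barrier in electronic energy above the minimum at the reactant end of the path in the gas phase is 71.1 kcal/mol at B3LYP-D3(BJ)/def2-SVP, 70.8 kcal/mol at B3LYP/def2-SVP and 72.9 kcal/mol at M06-2X/def2-TZVP.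

That leaves the reaction energy, level by level in the same order. For the geometry's own level the calculation finds a reaction energy in electronic energy between the minima at the two ends of the path at B3LYP-D3(BJ)/def2-SVP in the gas phase that comes to 20.0 kcal/mol. With the dispersion term left out I get a reaction energy in electronic energy between the minima at the two ends of the path at B3LYP/def2-SVP//B3LYP-D3(BJ)/def2-SVP in the gas phase that comes to 18.5 kcal/mol. The remaining single point yields a reaction energy in electronic energy between the minima at the two ends of the path at M06-2X/def2-TZVP//B3LYP-D3(BJ)/def2-SVP in the gas phase that comes to 18.1 kcal/mol.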